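`Brc1ccc([C:1]([C:8]2=[C:9]([CH3:4])CCC2)=[O:7])cc1>>Brc1ccc(/[C:1](=[C:8]2\CCC[C:9]2=[CH2:4])[OH:7])cc1`

`C1C[C:9]([CH3:4])=[C:8]([C:1](C2CC2)=[O:7])C1>>C1C[C:9](=[CH2:4])/[C:8](=[C:1](/C2CC2)[OH:7])C1`

Read from left to right, both reactions drawn here are of one class: each is a [1,5] sigmatropic shift of hydrogen from a methyl group, cis to the carbonyl group, to the oxygen of an enone or enal, giving a dienol.

Same in both: a cyclopentene ring with a methyl group on one alkene carbon and an acyl group on the other. By the labels, C9 holds the methyl carbon C4, C8 holds the carbonyl carbon C1, and C1 is double-bonded to the oxygen O7. The other three ring atoms are methylene carbons, untouched in the drawing. H4 is one of the methyl hydrogens.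

The drawn change is identical in the 4-bromophenyl member and the cyclopropyl member. H4-C4 breaks and H4-O7 forms, placing H4 on the oxygen. Along the chain of five heavy atoms from C4 to O7, C4-C9 rises to a double bond, C9-C8 drops to a single bond, C8-C1 rises to a double bond, and C1-O7 drops to a single bond.

The one thing changed is the group on C1. In the 4-bromophenyl member it is a benzene ring bonded to C1 through one ring carbon, with bromine on the opposite ring carbon. In the cyclopropyl member it is a three-membered carbon ring, also bonded to C1 through one ring carbon. The varied group therefore sits directly on a reacting atom: C1 carries both C1-O7 and C8-C1, and its bond to the group is drawn single on both sides.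

In each product, C4 is an exocyclic methylene on C9, and C8 is double-bonded outside the ring to C1, which carries the varied group and a hydroxyl group made of O7 and the former H4.

Both members' barriers are counted from the reactant at its lowest located minimum; the numbers compared are electronic energies in the gas phase; no lower barrier is named where the two lie within 1.0 kcal/mol; the energies at both levels rest on the geometries optimised at B3LYP-D3(BJ)/def2-SVP.

For the 4-bromophenyl member the barrier at B3LYP-D3(BJ)/def2-SVP is 28.2 kcal/mol, for the cyclopropyl member it is 29.6 kcal/mol: the 4-bromophenyl member has the lower barrier, by 1.4 kcal/mol.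

At ωB97M-V/def2-TZVP one finds a barrier of 31.9 kcal/mol for the 4-bromophenyl member and of 32.5 kcal/mol for the cyclopropyl member: the two lie 0.6 kcal/mol apart, too close to call.

Going from B3LYP-D3(BJ)/def2-SVP to ωB97M-V/def2-TZVP, the barrier of the 4-bromophenyl member moves by +3.7 kcal/mol, that of the cyclopropyl member by +2.9 kcal/mol; with its sign, as the cyclopropyl member's barrier less the 4-bromophenyl member's, the gap reads +1.4 kcal/mol and then +0.6 kcal/mol: a move of 0.8 kcal/mol.

With 199 pairs of 138 reactions of this class counted, a single barrier moves by a median of 3.0 kcal/mol, the gap of a pair by a median of 0.3 kcal/mol, signs left aside; eight of ten gaps stay within 0.8 kcal/mol; 77 of the pairs have a gap that is called at B3LYP-D3(BJ)/def2-SVP: at ωB97M-V/def2-TZVP the order is kept in 51 of these, turned round in none and too close to call in 26; the class's count takes in this pair too.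

When a further pair of the class is taken up, take the gap at B3LYP-D3(BJ)/def2-SVP as the estimate of the gap at ωB97M-V/def2-TZVP, usually to within 0.8 kcal/mol; a barrier by itself moves by 3.0 kcal/mol in the median, at least twice as far as a gap (0.3 kcal/mol); the 0.8 kcal/mol comes from the spread of the gaps' moves and says nothing of the error of either level.

This pair's own move of the gap, 0.8 kcal/mol, lies within the 0.8 kcal/mol that covers eight cases of ten; and the order that is called at B3LYP-D3(BJ)/def2-SVP cannot be called at ωB97M-V/def2-TZVP.

How often such an estimate holds was counted on some computed cases of the class; for further cases it may hold less often.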